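The forecaster thought at once of a short ether link keeping a diene and an enol ether within reach of each other. The step as drawn, with labels on the reacting atoms, is `CO/[CH:4]=[CH:5]/COC/[CH:1]=[C:6](\C(F)(F)F)[CH:3]=[CH2:9]>>CO[C@H:4]1[CH2:9][CH:3]=[C:6](C(F)(F)F)[C@H:1]2COC[C@@H:5]21`. The step drawn here, read from left to right, is an intramolecular Diels-Alder reaction.

Read along the chain, C9, C3, C6 and C1 make up the diene, with the trifluoromethyl group on C6. C4 and C5 make up the other double bond, with the methoxy group on C4. C1 and C5 are linked through a methylene, the oxygen and a second methylene. Two bonds form, C1-C5 and C9-C4. C3-C6 rises to a double bond, while C9-C3, C6-C1 and C4-C5 each drop to a single bond. The product has a six-membered carbon ring fused to a five-membered ring that holds the oxygen. The transition state taken up here has a trans ring fusion.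

The forecaster reasoned that the trifluoromethyl group would draw electrons out of the diene and make C1 its most electrophilic carbon. It reasoned that the methoxy group would push electrons into the other double bond and make C5 the nucleophilic carbon. The forecaster expected these two carbons to pair up, and it thought the short tether would enforce the same bond. One would then expect very uneven bond making, with C1-C5 short and C9-C4 a good deal longer at the transition state.

The forecaster reasoned that bending a short tether into the bicyclic shape would cost energy. It thought a trans arrangement would add further twisting. The forecaster expected the match of donor and acceptor to pay some of that back. The forecaster reasoned that the barrier would come from the balance of these costs. The forecaster judged that total bond making would be moderate, and it concluded that the transition state would be central.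

On the energies, the level is ωB97M-V/def2-TZVP//B3LYP-D3(BJ)/def2-SVP in the gas phase and the energies are given in electronic energy, unless something else is named; a barrier is counted from the reactant at its lowest located minimum. How high is the climb? For this step the calculation gives a barrier in electronic energy above the reactant at its lowest located minimum at ωB97M-V/def2-TZVP//B3LYP-D3(BJ)/def2-SVP in the gas phase that comes to 26.7 kcal/mol. The blind forecast of 25.0 kcal/mol for the barrier in electronic energy above the reactant at its lowest located minimum at ωB97M-V/def2-TZVP//B3LYP-D3(BJ)/def2-SVP in the gas phase was 1.7 kcal/mol too low, which counts as a hit. Across the whole step there is a reaction energy of -39.1 kcal/mol in electronic energy between the separate, relaxed molecules of the two sides at ωB97M-V/def2-TZVP//B3LYP-D3(BJ)/def2-SVP in the gas phase.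

Next comes the geometry of the saddle point. The optimised structure has C1-C5 measuring 2.05 Å at the transition state. The forecast of 2.05 Å for C1-C5 was exactly right, which counts as a hit. The other new bond appears as C9-C4 measuring 2.42 Å. The forecast of 2.50 Å for C9-C4 was 0.08 Å too long, which counts as a hit. For scale, the finished bonds show C1-C5 measuring 1.53 Å at the product end of the path and C9-C4 measuring 1.55 Å.

How far have the bonds come? Charges are IAO charges and bond orders are Wiberg bond orders in the IAO basis, at B3LYP-D3(BJ)/def2-SVP. The two new bonds stand at a bond order of 0.45 for C1-C5 at the transition state and a bond order of 0.29 for C9-C4. Within the diene the calculation has a bond order of 1.32 for C3-C6, a bond order of 1.57 for C9-C3 and a bond order of 1.36 for C6-C1. The carbon pair of the enol ether shows a bond order of 1.38 for C4-C5. C1-C5 has made 45% of its change in bond order, and C9-C4 has made 30% of its change in bond order. The two forming bonds have made 37% of their change in bond order on average, and the path runs in one stage. The blind forecast that the transition state would be central does not hold: the transition state is early.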